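`C[C:2](N)([CH:5]=O)[CH:1](C)[CH3:7]`

C7-C5 has to form, and C2-C5 and C1-C7 have to break, in this reaction: `C[C:2](N)([CH:5]=O)[CH:1](C)[CH3:7]>>C/[C:2](N)=[CH:1]/C.O=[CH:5][CH3:7]`. The bonds that change in this step: a carbon-carbon bond forms, two carbon-carbon bonds break and a carbon-carbon single bond becomes a double bond; the members of its class, steps that start from one molecule, drawn from two public data sets and recomputed here, share this pattern. The class takes in which changing bonds share an atom and leaves out all else in a structure; in size the members go up to 10 non-hydrogen atoms. For later me: the reactant, `C[CH:1]([CH3:7])[C:2](C)(N)[CH:5]=O`, is one open-chain aldehyde. C5 is the aldehyde carbon, bearing a hydrogen and a double bond to oxygen, and its one carbon neighbour is C2. C2 bears no hydrogen: its four substituents are an amino group, a methyl group, C5 and C1. C1 bears one hydrogen, a methyl group and the methyl carbon C7, so two methyl groups sit on C1 as drawn, and the labelled one is the one that reacts. Four atoms take part, C1, C2, C5 and C7, and at the saddle point they form a ring of four atoms. Around that ring, C7-C5 forms, C2-C5 breaks, C1-C7 breaks and C2-C1 rises to a double bond. The one molecule gives two. What is new in `C/[CH:1]=[C:2](/C)N`, an enamine, is the double bond C2-C1: C2 now bears the amino and methyl groups, C1 a hydrogen and a methyl group. What is new in `[CH3:7][CH:5]=O`, acetaldehyde, is the C7-C5 bond: the aldehyde carbon C5 now bears a methyl group where C2 stood. In this class one molecule passes through the saddle point; level, geometries and harmonic frequencies: B3LYP-D3(BJ)/def2-SVP; an ideal gas, 298.15 K, 1 atm; barriers count from the minimum at the reactant end of the path. A Gibbs free energy of activation adds to the electronic barrier the changes in zero-point energy, thermal enthalpy and, times minus the temperature, entropy. This step's barrier is 80.5 kcal/mol in electronic energy and 78.8 kcal/mol in free energy: a correction of -1.7 kcal/mol. 406 of this class's steps give a median correction of -2.1 kcal/mol; their middle four fifths span -3.5 kcal/mol to -1.0 kcal/mol; the step told here lies inside that range. With 2.1 kcal/mol taken off, the electronic barrier met the barrier in free energy within 1.4 kcal/mol in at least four of five counted steps; the same serves for a further step of the class. What the median correction gives here, 78.4 kcal/mol, misses the computed 78.8 kcal/mol by 0.4 kcal/mol: inside the margin.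

How often such an estimate holds was counted on some computed cases of the class; for further cases it may hold less often.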